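A: Begin with what the forecaster could see. It had the drawn structures, the bonds that change, the level and the medium. It had no number from any calculation.

B: And the structures themselves?

A: The reactant is `C[C:5](C)([C:4](=O)O)[CH2:8][OH:1]`. C5 carries two methyl groups, the carboxyl carbon C4 and the methylene carbon C8, and C8 carries the hydroxyl oxygen O1. The products are `C[C:5](C)=[CH2:8]` and `O=[C:4](O)[OH:1]`.

B: Then the hydroxyl oxygen has to change partners.

A: Yes. C4-O1 forms, C5-C4 breaks and C8-O1 breaks. C5-C8 rises to a double bond. The reacting atoms O1, C8, C5 and C4 close a ring of four atoms at the transition state.

B: What did the forecaster make of that ring?

A: The forecaster reasoned that a four-centre arrangement would align its orbitals poorly. It mistakenly thought that a roomier cyclic shift was closed to this molecule (a β-hydroxy acid can undergo retro-aldol cleavage that way, though to other products), and it thought that the gas phase offered no proton shuttle. A very high barrier was therefore expected.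

B: Did it count on any help from the groups?

A: Some. The forecaster argued that the two methyl groups should stabilise positive character on C5 as the bond to C4 stretches. It also judged that C4 should accept O1 readily.

B: And the place of the saddle point along the path?

A: The forecaster assumed that the step would cost energy overall, since strong bonds would be traded for weaker ones. It concluded that the transition state should lie toward the product side. Both breaking bonds were expected to be long already, and the carbon-carbon bond was expected to be the more stretched of the two.

B: Now the calculation. Geometry before energy, please. Where does the carbon-carbon bond start out?

A: The optimised reactant has C5-C4 at 1.53 Å at the reactant end of the path. The saddle point has C5-C4 at 1.83 Å at the transition state. The forecast of 2.20 Å for C5-C4 was 0.37 Å too long.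

B: The carbon-oxygen bond that breaks?

A: It begins with C8-O1 at 1.40 Å at the reactant end of the path and shows C8-O1 at 1.96 Å at the transition state. On this distance, the forecast of 1.98 Å for C8-O1 was 0.02 Å too long, which counts as a hit. The guess that the carbon-carbon bond would be the more stretched of the two does not hold.

B: What about the bond that forms?

A: The same structure shows C4-O1 at 1.55 Å, and the path ends with C4-O1 at 1.33 Å at the product end of the path.

B: Lengths alone do not tell how far each bond has come. Is there a measure for that?

A: There is, and it needs a word of definition: by bond order is meant the Wiberg bond order in the IAO basis, by charge the IAO charge, at B3LYP-D3(BJ)/def2-SVP. On that measure C4-O1 stands at 64% of its change in bond order at the transition state, C8-O1 stands at 62% of its change in bond order and C5-C4 stands at 44% of its change in bond order.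

B: How do the two breaking bonds compare directly?

A: The bond order of C5-C4 at the transition state, 0.53, is larger than that of C8-O1, 0.38. For the pair at the carboxyl carbon, along the path C5-C4 lags behind C4-O1.

B: Does the path fall into separate phases?

A: Along the path the bonds change in one stage, and the calculation assigns a synchronicity of 0.89 at the transition state.

B: And the average over the three bonds?

A: On average the three forming and breaking bonds stand at 57% of their change in bond order at the transition state. Regarding the place of the saddle point, the blind forecast that the transition state would be late does not hold: the saddle point is central.

B: Which motion carries the molecule over the top?

A: The saddle point has a single imaginary frequency of 669i cm-1. Within that mode C5-C4 makes up 47% of the stretching of the three forming and breaking bonds in the imaginary mode, and C8-O1 makes up 36% of the stretching of the three forming and breaking bonds in the imaginary mode.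

B: Then the energies. Under which convention?

A: One for everything here: what follows is electronic energy at ωB97M-V/def2-TZVP on geometries from B3LYP-D3(BJ)/def2-SVP in the gas phase wherever nothing else is named, with each barrier counted from the minimum at the reactant end of the path.

B: What separates the two ends of the path?

A: The computed profile has a 7.1 kcal/mol reaction energy in electronic energy between the minima at the two ends of the path at ωB97M-V/def2-TZVP//B3LYP-D3(BJ)/def2-SVP in the gas phase.

B: And the climb itself?

A: For the ring of four atoms the calculation finds a barrier in electronic energy above the minimum at the reactant end of the path at ωB97M-V/def2-TZVP//B3LYP-D3(BJ)/def2-SVP in the gas phase that comes to 72.4 kcal/mol. The blind forecast of 68.0 kcal/mol for the barrier in electronic energy above the minimum at the reactant end of the path at ωB97M-V/def2-TZVP//B3LYP-D3(BJ)/def2-SVP in the gas phase was 4.4 kcal/mol too low.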